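`CC(=O)[C:7]#[N+:9][N-:8]C.N#C[C:1](C#N)=[CH2:3]`

The bonds to be made are C7-C1 and N8-C3, and the reaction as drawn is `CC(=O)[C:7]#[N+:9][N-:8]C.N#C[C:1](C#N)=[CH2:3]>>CC(=O)[C:7]1=[N:9][N:8](C)[CH2:3][C:1]1(C#N)C#N`. Two bonds form, and no bond breaks outright: every atom of both partners reappears in the product. C1-C3 drops to a single bond. C7-N9 is drawn triple on the left and double on the right.

What does each partner offer at these atoms? In `C[N-:8][N+:9]#[C:7]C(C)=O` the atoms C7, N9 and N8 are joined in a chain. C7 bears the acetyl group, N8 bears a methyl group, and the formal charges lie on the two nitrogens, plus on N9 and minus on N8. In `[CH2:3]=[C:1](C#N)C#N` the double bond joins C1, which bears both cyano groups, to C3, a methylene end with two hydrogens. C7 and N8 are the two ends of the chain, and C1 and C3 are the two ends of the double bond.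

Which end meets which? The drawn product settles that. C7 is joined to C1, and N8 is joined to C3. The carbon with the acetyl group stands next to the carbon with the two cyano groups, and the nitrogen with the methyl group stands next to the methylene carbon.

What does the new skeleton look like? The ring of the product runs through C7, N9, N8, C3 and C1, five atoms in all. Its one double bond is C7-N9. The nitrogen-nitrogen bond is single on both sides of the arrow. N8 now has three single bonds, to N9, to C3 and to its methyl group. C1 carries no hydrogen: it is bonded to C7, to C3 and to its two cyano groups. The acetyl group stays on C7, outside the ring, and the product is drawn with no formal charges.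

How high is the barrier of this step, and how far does that number differ from one setting to the next?

No structure was relaxed in a solvent: each number there rests on single points at the gas-phase geometries and is set against the gas phase; energies are electronic, at B3LYP-D3(BJ)/def2-SVP, the barrier counted from the complex of the two partners; 0.5 kcal/mol or less counts as about the same.

The step carries a barrier of 4.2 kcal/mol in the gas phase.

With the conductor-like model, acetonitrile lowers the barrier by 1.9 kcal/mol; toluene lowers it by 1.0 kcal/mol.

With SMD, acetonitrile lowers the barrier by 2.0 kcal/mol; toluene lowers it by 0.9 kcal/mol.

The conductor-like model and SMD lie within 0.5 kcal/mol of each other in the barrier, for each solvent.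

The charges are IAO charges.

The labelled atoms are C7, the carbon bearing the acetyl group; N9, the nitrogen between C7 and N8; N8, the nitrogen bearing the methyl group; C1, the carbon bearing both cyano groups; and C3, the methylene end; at them C7-C1 and N8-C3 form, C1-C3 drops to a single bond, and C7-N9 goes from triple to double as drawn.

Signs aside, the labelled atoms bear about as much charge at the transition state as at the reactant end of the path.

Take 100 steps computed alike whose labelled atoms bear about as much charge, signs aside, at the transition state: acetonitrile in the conductor-like model lowers the barrier in 55 of them, leaves it about the same in 33 and raises it in 12; this step is among the 55 with the lower barrier; in SMD acetonitrile lowers this step's barrier.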